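In `C/[N:7]=[N+:6](\C)[N-:9]c1ccccc1Cl.C[C:8]#[CH:3]>>C[N:7]1[N:6](C)[N:9](c2ccccc2Cl)[CH:3]=[C:8]1C`, the bonds to be made are N7-C8 and N9-C3, and the bonds to be reduced in order are the double bond N7-N6 and the triple bond C8-C3. The step drawn here, read from left to right, is a 1,3-dipolar cycloaddition of an azimine to an alkyne.

What does the nitrogen partner carry? The azimine `C/[N:7]=[N+:6](\C)[N-:9]c1ccccc1Cl` is an open chain of three nitrogens: N7, N6 and N9. N7 bears a methyl group and is double-bonded to N6. N6 bears a second methyl group and the formal positive charge, and a single bond joins it to N9. N9 bears the formal negative charge and a phenyl ring, and that ring has a chlorine on the carbon next to the one bonded to N9.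

What does the other partner carry? The alkyne `[CH:3]#[C:8]C` has three carbons. C3 is the terminal alkyne carbon and bears one hydrogen. C8 is the inner alkyne carbon and bears a methyl group.

Which end of the alkyne meets which end of the chain? As drawn, C8, the carbon with the methyl group, bonds to N7, the nitrogen with a methyl group. C3, the carbon with the hydrogen, bonds to N9, the nitrogen with the phenyl ring.

What is new in the product? The structure `C[C:8]1=[CH:3][N:9](c2ccccc2Cl)[N:6](C)[N:7]1C` is a five-membered ring of N7, N6, N9, C3 and C8, closed by the new bonds N7-C8 and N9-C3. N7-N6 drops to a single bond, and C8-C3 drops to a double bond. The formal charges on N6 and N9 are gone.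

Gas phase, electronic energies, barriers from the separated molecules; the geometries come from B3LYP-D3(BJ)/def2-SVP. The barrier of this step: 17.6 kcal/mol at M06-2X/def2-TZVP; 16.4 kcal/mol at ωB97M-V/def2-TZVP; the move, -1.2 kcal/mol. That move has a median of -0.9 kcal/mol in its class (255 steps computed alike) and runs from -1.7 kcal/mol to -0.2 kcal/mol in eight of ten: this step lies inside that span. What to allow for on a next step of this class computed alike: 0.8 kcal/mol around the barrier at M06-2X/def2-TZVP with the class's median added, as in eight of ten or more of these steps. On this step itself 17.6 kcal/mol with the median added gives 16.7 kcal/mol, 0.3 kcal/mol from the 16.4 kcal/mol at ωB97M-V/def2-TZVP: within that allowance.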